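In `[H]/N=[C:6](/C)[CH:5]=C.N[NH:9]N>>[H]/N=[C:6](/C)[N:9](N)N.C=[CH2:5]`, the bonds to be made are C5-H9 and C6-N9, and the bonds to be broken are N9-H9 and C6-C5.

What changes in this step is this: a carbon-hydrogen bond forms, a carbon-nitrogen bond forms, a carbon-carbon bond breaks and a hydrogen-nitrogen bond breaks; the class of this step holds steps that start from two molecules, taken from a public data set and computed anew, that share one pattern of such changes with it. The class takes in which changing bonds share an atom and leaves out all else in a structure; in size the members go up to 10 non-hydrogen atoms.

What are the two molecules? One is an open-chain imine. C6 carries a double bond to a nitrogen with one hydrogen, a methyl group and C5. C5 carries one hydrogen and a double bond to a terminal methylene carbon. C6-C5 is the single bond that joins the two double bonds of the chain. The other molecule is triazane, a chain of three nitrogen atoms joined by single bonds. N9 is the middle atom of that chain, and it carries H9 and two amino groups. No atom in either molecule bears a formal charge.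

How are the reacting atoms linked at the saddle point? There C5, C6, N9 and H9 form a ring of four atoms.

What is new in the products? The step gives two molecules from two. One is ethene, where C5 now bears two hydrogens, the former H9 among them. In the other, C6 bears N9 as its new neighbour, and N9 now bears no hydrogen, only its two amino groups and C6.

Barriers from the separated molecules, in electronic energy, in the gas phase, on geometries optimised at B3LYP-D3(BJ)/def2-SVP.

+0.4 kcal/mol: by so much this step's barrier moves from M06-2X/def2-TZVP, 74.2 kcal/mol, to ωB97M-V/def2-TZVP, 74.6 kcal/mol. Its class, 90 steps computed alike, has a median of +0.6 kcal/mol for that change, with eight of ten from +0.1 kcal/mol to +1.1 kcal/mol: this step lies inside that span. For a next step of this class computed alike, add the class's median to its barrier at M06-2X/def2-TZVP and allow 0.5 kcal/mol either way for the barrier at ωB97M-V/def2-TZVP: of the steps counted, eight of ten or more bear that out. Left as it stands, this step's 74.2 kcal/mol at M06-2X/def2-TZVP lies 0.4 kcal/mol from its barrier at ωB97M-V/def2-TZVP; with the median added the sum reads 74.8 kcal/mol and misses by 0.2 kcal/mol: within the allowance. This step belongs to the 90 steps counted.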